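The bonds to be made and broken can all be read off the drawing: `[CH:9]#[N+:2][O-:4].COC(=O)[C:8]#[N:5]>>COC(=O)[c:8]1[o:4][n:2][cH:9][n:5]1`. C9-N5 forms between the carbon end of formonitrile oxide and the nitrogen of methyl cyanoformate, O4-C8 forms between the oxygen end of formonitrile oxide and the cyano carbon of the ester, and no bond breaks outright. Formonitrile oxide is a chain of three heavy atoms: C9 carries one hydrogen and a triple bond to N2, and N2, with a formal plus charge, is joined to O4, with a formal minus charge. In methyl cyanoformate, C8 has a triple bond to N5, and its remaining bond goes to the carbonyl carbon of the methyl ester group. What is new in the product is a ring of five atoms. C9-N2 and N5-C8, triple bonds in the starting molecules, are drawn as double bonds in this ring. C9 now bears its hydrogen and two nitrogens, C8 bears the ester group, O4 and N5, and neither N2 nor O4 carries a formal charge. This reaction's class has a card (the numbers of one class's reactions, counted together), which rests on 33 reactions of our own computing; each is, as drawn, a 1,3-dipolar cycloaddition of a nitrile oxide to a nitrile; all of them pair a nitrile oxide with a nitrile whose cyano group stands on a saturated carbon or an aromatic ring, a cyanoformate ester, a carbamoyl cyanide, a sulfonyl cyanide, or an N,N-disubstituted cyanamide; their size: 8 to 11 non-hydrogen atoms in all. Electronic energies throughout, at ωB97M-V/def2-TZVP//B3LYP-D3(BJ)/def2-SVP in the gas phase; barriers are measured from the separated molecules. The card's barriers: median 10.7 kcal/mol; eight in ten from 8.6 kcal/mol to 14.1 kcal/mol. The card checks itself: one member is left out and estimated by the median of the rest, and so each in turn; the mean miss is 1.8 kcal/mol, and 61% of the members are met within two kcal/mol. The card's estimate for this reaction, made without it, comes to 10.7 kcal/mol. 14.3 kcal/mol is the barrier from this reaction's own calculation. That lies over the upper end of the span of the card's middle eight tenths. Estimate and calculation lie 3.6 kcal/mol apart, the estimate too low; on the mean the card errs by 1.8 kcal/mol, so this miss is the larger. At the saddle point, C9-N5 measures 1.97 Å to 2.09 Å in eight of ten of the card's reactions, 2.03 Å by the card's estimate and 1.96 Å in the calculation; O4-C8 measures 2.19 Å to 2.51 Å in eight of ten of the card's reactions, 2.27 Å by the card's estimate and 2.31 Å in the calculation.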